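`O=[C:6]([N:3]=[N+:2]=[N-:4])[CH2:8]CC(F)F>>[N:4]#[N:2].O=[C:6]=[N:3][CH2:8]CC(F)F`

`O=[C:6]([N:3]=[N+:2]=[N-:4])[CH2:8]COc1ccccc1>>[N:4]#[N:2].O=[C:6]=[N:3][CH2:8]COc1ccccc1`

Read from left to right, both reactions drawn here are of one class: each is a Curtius rearrangement.

One group separates the two structures: the difluoromethyl member carries a difluoromethyl group at the end of its chain, and the phenoxy member carries at that place a phenoxy group, an oxygen atom that bears a phenyl ring. Each reactant is an acyl azide. C6 is the carbonyl carbon, bonded to the carbonyl oxygen, to the methylene carbon C8 and to N3, the inner end of the azide chain of N3, N2 and N4. As drawn, N2 bears a positive formal charge and N4 a negative one. C8 is bonded to a second methylene carbon, which bears no label. The changed group is attached to that carbon, which separates it from C8; neither that carbon nor the group gains or loses a bond. In both reactions C8-C6 breaks, C8-N3 forms and N3-N2 breaks. C6-N3 rises to a double bond, and N2-N4 rises to a triple bond. The products are molecular nitrogen, formed from N2 and N4 and free of formal charges, and an isocyanate, in which N3 stands between C6 and C8 and the changed group keeps its place on the unlabelled carbon.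

The geometries come from the gas phase for both media; the numbers compared are electronic energies at B3LYP-D3(BJ)/def2-SVP; two barriers that lie 1.0 kcal/mol or less apart count as too close to call; a barrier means, for both members, the height above the reactant at its lowest located minimum. The barriers in the gas phase are 37.3 kcal/mol for the difluoromethyl member and 35.6 kcal/mol for the phenoxy member; the phenoxy member's is the lower by 1.7 kcal/mol. In a conductor-like polarizable continuum model of toluene the calculation gives 36.5 kcal/mol for the difluoromethyl member and 35.7 kcal/mol for the phenoxy member, a gap of 0.8 kcal/mol: too close to call. The difluoromethyl member's barrier moves by -0.8 kcal/mol from the gas phase to the conductor-like model of toluene, the phenoxy member's by +0.1 kcal/mol; the gap between the two, counted as the phenoxy member's barrier less the difluoromethyl member's, changes from -1.7 kcal/mol to -0.8 kcal/mol, by 0.9 kcal/mol. Among 238 counted pairs that 183 reactions of the class form, the median size of a barrier's move is 0.8 kcal/mol, that of a gap's move 0.1 kcal/mol; 0.3 kcal/mol or less is the move of eight gaps in ten; of the 100 pairs whose gap is called in the gas phase, the order in the conductor-like model of toluene is the same in 91, the reverse in none and too close to call in 9; this pair is one of those counted. If a further pair of this class is in question, carry the gap over from the gas phase to the conductor-like model of toluene unchanged and allow 0.3 kcal/mol, which covers eight cases of ten; a single barrier is another matter: its median move, 0.8 kcal/mol, is at least twice the gap's, 0.1 kcal/mol; these numbers are on the change of medium alone, not on how true the continuum model is. For this pair the gap's move is 0.9 kcal/mol: beyond the 0.3 kcal/mol that covers eight cases of ten; and the order that is called in the gas phase cannot be called in the conductor-like model of toluene.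

How often such an estimate holds was counted on some computed cases of the class; for further cases it may hold less often.

The gas-phase barriers are better taken from ωB97M-V/def2-TZVP, which on the same geometries gives 28.4 kcal/mol for the difluoromethyl member and 27.1 kcal/mol for the phenoxy member.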